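Start with the ring of atoms in which the bonds change, here in the reaction `C/[CH:7]=[N+:8](/C)[O-:6].C/[N:3]=[CH:1]/CC(F)F>>C[C@@H:7]1[N:8](C)[O:6][C@H:1](CC(F)F)[N:3]1C`: at the saddle point, five reacting atoms form it, namely C7, N8, O6, C1 and N3. The step drawn here, read from left to right, is a 1,3-dipolar cycloaddition of a nitrone to an imine. What do you have on the left? In the nitrone `C/[CH:7]=[N+:8](/C)[O-:6]`, C7 is double-bonded to N8 and carries a methyl group and a hydrogen. N8 bears a methyl group and a formal positive charge, and O6, bonded to N8, bears a formal negative charge. In the imine `C/[N:3]=[CH:1]/CC(F)F`, N3 is double-bonded to C1. N3 carries a methyl group, and C1 carries a hydrogen and a difluoroethyl group. Which bonds change? C7-N3 forms and O6-C1 forms. C7-N8 drops to a single bond, and so does N3-C1. The saddle point is endo: the methyl group on N3 points to the side of N8. What is new in the product `C[C@@H:7]1[N:8](C)[O:6][C@H:1](CC(F)F)[N:3]1C`? A saturated ring holds both new bonds, N8 and O6 are formally neutral, and C7 and C1 are each drawn with a defined configuration. Both barriers count from the separated molecules, at B3LYP-D3(BJ)/def2-SVP in the gas phase, with geometries and harmonic frequencies of that level; in this class two molecules meet at the saddle point. Zero-point energy is what a molecule's vibrations keep at absolute zero; a barrier takes in its change from starting point to saddle point. In electronic energy the barrier is 6.2 kcal/mol, with zero-point energy 8.3 kcal/mol: this step's correction comes to +2.1 kcal/mol. Four in five of 64 counted steps of the class show a correction from +1.6 kcal/mol to +2.2 kcal/mol, median +2.0 kcal/mol; this step's correction lies inside that range. An estimate for a further step of the class: its electronic barrier and 2.0 kcal/mol on top, give or take 0.4 kcal/mol; at least four counted steps in five bear that out. Tried on this step: 6.2 kcal/mol and 2.0 kcal/mol add up to 8.2 kcal/mol; the calculation gives 8.3 kcal/mol: 0.1 kcal/mol off, inside the margin.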